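What sits on the reacting atoms? The step as drawn: `c1(F)c([c:7]cc(c1F)F)N(C[CH:1]=[CH2:3])C(N[C@@]12[C@H]3C[C@@](C1)([C@@](C3)(C)C2)C)=O>>[CH2:3][C@@H:1]1[c:7]2c(c(c(F)c(F)c2)F)N(C1)C(=O)N[C@@]12C[C@]3(C)C[C@H]2C[C@]3(C)C1`. C7 is a carbon of a trifluorinated benzene ring, and it carries the unpaired electron. Its ring neighbours are a carbon with hydrogen and the carbon bearing a urea nitrogen. C1 is the inner alkene carbon of an allyl group on that same nitrogen, and C3 is the terminal methylene of that group. The far urea nitrogen carries a caged polycyclic group.

The change drawn is an attack of an aryl radical on an allyl group that makes a five-membered ring.

Which bonds change? C1-C7 forms, and C3-C1 falls to a single bond. In the product the unpaired electron stands on C3.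

What should these structures do? The forecaster reasoned that the high s character of the orbital holding the spin would make an aryl radical very reactive. It reasoned that trading a pi bond for a strong sigma bond would release much energy. The forecaster expected an early transition state with a low barrier and a long forming bond. The main cost should be the twist of the aryl ring. The forecaster judged that the reactive shape would be easy to reach.

How do the bonds look in the calculation? The alkene unit has C3-C1 measuring 1.32 Å at the path's start. The optimised saddle point shows C1-C7 of length 2.30 Å in the transition state and C3-C1 at 1.35 Å in the transition state. The guess of 2.32 Å for C1-C7 ended up 0.02 Å too long. The finished ring carries C1-C7 at 1.52 Å at the path's end and C3-C1 at 1.48 Å at the path's end.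

How large is the barrier? Counting starts at the minimum on the reactant side, with gas-phase electronic energy. Behind both energies and geometries stands a neural network potential, OrbMol v2. The calculation yields a 2.5 kcal/mol barrier. The blind forecast of 5.0 kcal/mol for the barrier was 2.5 kcal/mol too high. The path started from one starting conformer.

And the energy of the whole step? It comes with a reaction energy of -34.5 kcal/mol, from one end of the path to the other. The potential stands in for ωB97M-V with def2-TZVPD.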